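The bonds to be made and broken are read from the labelled reaction `[H]/N=[C:9](\OC)[C:2](=[O:5])[NH:7]O>>[O+:5]#[C-:2].[H]/N=[C:9](\OC)[NH:7]O`. Steps of two public data sets, computed anew, with the same pattern of forming, breaking and order-changing bonds between the same elements make up its class. N7-C9 forms, C2-C9 breaks, and N7-C2 breaks. C2-O5 is drawn as a double bond in the reactant and as a triple bond in carbon monoxide. The reactant is a single open-chain molecule in which the two carbons C9 and C2 are joined by a single bond. C9 is an imidate carbon: besides C2 it bears a doubly bonded imine nitrogen, which carries one hydrogen, and a methoxy group. C2 is a carbonyl carbon with three neighbours, O5, C9 and N7, and it bears no hydrogen. N7 is the nitrogen of a hydroxamic acid: besides C2 it bears one hydrogen and a hydroxyl group. The imine nitrogen, the methoxy group and the hydroxyl group carry no labels, and none of their bonds is among those that change. Two molecules stand on the product side. C2 and O5 make up carbon monoxide, drawn with a negative formal charge on C2 and a positive formal charge on O5. In the other product the new N7-C9 bond links the two remaining reacting atoms: C9 now bears N7 beside the imine nitrogen and the methoxy group, and N7 bears C9 beside its hydrogen and its hydroxyl group. At the saddle point three of the four labelled atoms form a three-membered ring, and C2-O5 lies outside that ring. The geometries come from B3LYP-D3(BJ)/def2-SVP; the barriers, electronic energies in the gas phase, count from the minimum at the reactant end of the path. Between M06-2X/def2-TZVP and ωB97M-V/def2-TZVP this step's barrier moves by 0.0 kcal/mol: from 85.3 kcal/mol to 85.3 kcal/mol. In its class, 58 steps computed alike, the same change comes to +0.1 kcal/mol in the median and to between -0.9 kcal/mol and +0.8 kcal/mol in eight of ten: this step lies inside that span. Between M06-2X/def2-TZVP and ωB97M-V/def2-TZVP the class's median move is small, +0.1 kcal/mol: on a next step of this class computed alike it is the allowance that counts: 1.0 kcal/mol around the barrier at M06-2X/def2-TZVP with the median added, as in eight of ten or more of these steps. On this step itself 85.3 kcal/mol with the median added gives 85.4 kcal/mol, 0.1 kcal/mol from the 85.3 kcal/mol at ωB97M-V/def2-TZVP: within that allowance; with nothing added the two barriers lie 0.0 kcal/mol apart; this step is itself among the 58 steps counted.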